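Take `F[C:11]1=[CH:8][C@@H:10]2[CH:9]=[CH:3][C@H:7]1[CH2:6][CH2:1]2>>F[c:11]1[cH:8][cH:10][cH:9][cH:3][cH:7]1.[CH2:6]=[CH2:1]`: the bonds to break are C10-C1 and C7-C6, and no bond forms between atoms that were apart. The starting material, `F[C:11]1=[CH:8][C@@H:10]2[CH:9]=[CH:3][C@H:7]1[CH2:6][CH2:1]2`, is a bicyclic diene. Two bridgehead carbons, C10 and C7, are joined by three bridges. One runs through C8 and C11, another through C9 and C3, and the saturated one through C1 and C6. C8-C11 and C3-C9 are the two double bonds as drawn, and the fluorine is attached to C11, which is bonded directly to the bridgehead C7.

Now follow the two breaking bonds. C10-C1 breaks and C7-C6 breaks, and the saturated bridge leaves as `[CH2:6]=[CH2:1]`, where C6-C1 rises to a double bond. Each bridgehead goes from four neighbours to three: C10 keeps C8, C9 and its hydrogen, and C7 keeps C11, C3 and its hydrogen. The remaining six-membered ring runs C11, C8, C10, C9, C3, C7 and comes out as `F[c:11]1[cH:8][cH:10][cH:9][cH:3][cH:7]1`. Within that ring, C10-C8, C10-C9, C11-C7 and C7-C3 gain double-bond character, while C8-C11 and C3-C9 give up part of theirs.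

No hydrogen changes its carbon, and the fluorine stays on C11. One molecule goes in and two come out, with no reagent on either side of the arrow. A chemist reads this as a bridged ring giving up ethylene and leaving a benzene ring behind. What the drawing leaves open is how high the barrier to this single step stands.

No structure was relaxed in a solvent: each number there rests on single points at the gas-phase geometries and is set against the gas phase; energies are electronic, at B3LYP-D3(BJ)/def2-SVP, the barrier counted from the minimum at the reactant end of the path; 0.5 kcal/mol or less counts as about the same. The calculation gives this step a barrier of 29.0 kcal/mol in the gas phase. For acetonitrile, the conductor-like model lowers the barrier by 0.4 kcal/mol; SMD raises it by 0.2 kcal/mol: both count as about the same as in the gas phase. For toluene, the conductor-like model lowers the barrier by 0.2 kcal/mol; SMD raises it by 0.5 kcal/mol: both count as about the same as in the gas phase. Between the two solvents in the conductor-like model the barrier differs by 0.2 kcal/mol, which counts as about the same. Charges are IAO charges. The labelled atoms are the ring carbons C11, C8, C10, C9, C3 and C7 and the bridge carbons C6 and C1, and the bonds that change at them are C10-C1 and C7-C6, which break, C6-C1, which rises to a double bond, and the ring bonds C10-C8, C10-C9, C11-C7, C7-C3, C8-C11 and C3-C9, which change their order. At the transition state the labelled atoms bear about as much charge, signs aside, as at the reactant end of the path: within 0.10 e. Of every 100 of the 8,461 steps computed alike whose labelled atoms bear about as much charge, signs aside, at the transition state, within 0.10 e, acetonitrile in the conductor-like model lowers the barrier in 54, leaves it about the same in 33 and raises it in 13: this step is one of the 33 with about the same barrier; in SMD acetonitrile leaves this step's barrier about the same.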